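`C[Si](C)(C)O/[CH:3]=[CH:9]/[O:8][CH2:6]/[CH:5]=[CH:2]/C`

What does putting a trimethylsiloxy group in place of a cyclopropyl group on C3 do to this rearrangement?

The ring of six atoms in which the bonds change runs C3, C9, O8, C6, C5, C2, and it can be read off the trimethylsiloxy member, `C[Si](C)(C)O/[CH:3]=[CH:9]/[O:8][CH2:6]/[CH:5]=[CH:2]/C>>C[Si](C)(C)O[C@H:3]([C@@H:2](C)[CH:5]=[CH2:6])[CH:9]=[O:8]`, and off the cyclopropyl member, `C/[CH:2]=[CH:5]/[CH2:6][O:8]/[CH:9]=[CH:3]/C1CC1>>C[C@@H:2]([CH:5]=[CH2:6])[C@@H:3](C1CC1)[CH:9]=[O:8]`. Both members carry a methyl group on C2. As drawn, C3-C2 forms and O8-C6 breaks in the same step. C9-O8 rises to a double bond, C6-C5 rises to a double bond, C3-C9 drops to a single bond and C5-C2 drops to a single bond.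

The group that varies stands directly on C3, a ring atom that gains a bond. The trimethylsiloxy group joins C3 through its oxygen, the cyclopropyl group through a carbon of its ring. Two questions are open. How high is the barrier in each member? And what does the saddle point look like at C3, at C3-C2 and at O8-C6?

The barrier comes first. The setting, unless another is named: electronic energy, ωB97M-V/def2-TZVP//B3LYP-D3(BJ)/def2-SVP, the gas phase, with a barrier measured from the reactant at its lowest located minimum. In the calculation, going from the cyclopropyl member to the trimethylsiloxy member lowers the barrier in electronic energy above the reactant at its lowest located minimum at ωB97M-V/def2-TZVP//B3LYP-D3(BJ)/def2-SVP in the gas phase by 3.0 kcal/mol, from 30.9 kcal/mol to 27.9 kcal/mol.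

Now the transition states, one member beside the other. Charges are IAO charges and bond orders are Wiberg bond orders in the IAO basis, at B3LYP-D3(BJ)/def2-SVP. The group stands on C3. The bond to ask about next is C3-C2, and then its partner O8-C6. Which of the two has come further in each member? At the transition state of the trimethylsiloxy member, O8-C6 is further along than C3-C2, and at the transition state of the cyclopropyl member, C3-C2 is less advanced than O8-C6. Several other quantities can be set side by side: the two members are about the same in the mean share of their change in bond order that the two forming and breaking bonds have made, the charge on O8, the charge on C6, the charge on C2 and the synchronicity, all at the transition state.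

What charge sits on C3, the atom that carries the group? The charge on C3 at the transition state of the cyclopropyl member, -0.17 e, is more negative than that at the transition state of the trimethylsiloxy member, 0.04 e.

Where on the path does the saddle point stand? The transition state is central in both members.

And where does the step end? Each product holds an aldehyde carbon at C9 and a methylene end at C6. The reaction energy in electronic energy between the reactant and the product, each at its lowest located minimum at ωB97M-V/def2-TZVP//B3LYP-D3(BJ)/def2-SVP in the gas phase for the cyclopropyl member, -16.7 kcal/mol, is higher than that for the trimethylsiloxy member, -19.5 kcal/mol.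

For the level used for the geometries, the barrier in electronic energy above the reactant at its lowest located minimum at B3LYP-D3(BJ)/def2-SVP in the gas phase for the trimethylsiloxy member, 20.6 kcal/mol, is lower than that for the cyclopropyl member, 25.0 kcal/mol.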